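`[CH2:9]=[N+:4]=[N-:7].c1coc(C[C:1]#[CH:6])n1>>c1coc(C[C:1]2=[CH:6][N:7]=[N:4][CH2:9]2)n1`

`C[CH:9]=[N+:4]=[N-:7].c1coc(C[C:1]#[CH:6])n1>>C[C@@H:9]1[N:4]=[N:7][CH:6]=[C:1]1Cc1ncco1`

Read from left to right, both reactions drawn here are of one class: each is a 1,3-dipolar cycloaddition of a diazo compound to an alkyne.

One change separates the two drawings: the hydrogen member has a hydrogen on C9 where the methyl member has a methyl group. Everything else is shared. The diazo partner is diazomethane in the hydrogen member and diazoethane in the methyl member. Note the atoms: C9 is the diazo carbon, double-bonded to N4, which carries the plus charge, and N4 is double-bonded to the terminal N7, which carries the minus charge. The other partner is the same alkyne in both: an oxazole ring whose carbon between oxygen and nitrogen bears a methylene, and that methylene is attached to the internal alkyne carbon C1. C6 is the terminal alkyne carbon, with its hydrogen. Two bonds form, C9-C1 and N7-C6. As drawn, no bond breaks: C9-N4 drops to a single bond, and the triple bond C1-C6 becomes a double bond. The varied group sits directly on C9, an atom of the new bond C9-C1. Each product is a neutral five-membered ring of C1, C6, N7, N4 and C9, with a nitrogen-nitrogen double bond and the oxazolylmethyl arm on C1. In the methyl member's product, C9 is a stereocentre bearing methyl and hydrogen; in the hydrogen member's, it is a ring methylene.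

Every barrier below is an electronic energy in the gas phase; at 1.0 kcal/mol or less a gap counts as too close to call; the geometries come from B3LYP-D3(BJ)/def2-SVP for both levels; either member's barrier starts from the separated molecules.

The barriers at B3LYP-D3(BJ)/def2-SVP are 11.9 kcal/mol for the hydrogen member and 8.7 kcal/mol for the methyl member; between the two lies a gap of 3.2 kcal/mol, the methyl member being the lower.

At ωB97M-V/def2-TZVP, the hydrogen member has a barrier of 16.0 kcal/mol and the methyl member one of 12.6 kcal/mol; the methyl member's is the lower by 3.4 kcal/mol.

The change from B3LYP-D3(BJ)/def2-SVP to ωB97M-V/def2-TZVP moves the hydrogen member's barrier by +4.1 kcal/mol and the methyl member's by +3.9 kcal/mol: the gap (the methyl member's barrier less the hydrogen member's) goes from -3.2 kcal/mol to -3.4 kcal/mol and so moves by 0.2 kcal/mol.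

For the 327 pairs counted in this class, which 313 reactions make up, the sizes of the moves have these medians: 3.5 kcal/mol for a barrier, 0.4 kcal/mol for a gap; for eight of ten gaps the move is 1.1 kcal/mol or less; of the 226 pairs whose gap is called at B3LYP-D3(BJ)/def2-SVP, the order at ωB97M-V/def2-TZVP is the same in 209, the reverse in 4 and too close to call in 13; the count takes in this pair too.

Turning to a further pair of the class, the gap at ωB97M-V/def2-TZVP is estimated as the gap at B3LYP-D3(BJ)/def2-SVP, plus or minus 1.1 kcal/mol in eight cases of ten; against a gap's 0.4 kcal/mol, a barrier's own median move is 3.5 kcal/mol: twice as much or more; the 1.1 kcal/mol comes from the spread of the gaps' moves and says nothing of the error of either level.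

For this pair the gap's move is 0.2 kcal/mol: within the 1.1 kcal/mol that covers eight cases of ten; and the order stands: the lower barrier is the methyl member's at B3LYP-D3(BJ)/def2-SVP and at ωB97M-V/def2-TZVP.

How often such an estimate holds was counted on some computed cases of the class; for further cases it may hold less often.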